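Faced with `c1c(c(ccc1)C)Nc1c2c([nH]cnc2c(cc1)NC(c1ccc(-[c:9]2[n:11][n:5][c:8](C)[n:6][n:3]2)cc1)=O)=O.C1C[CH:7]=[CH:2]1>>c1c(c2c(c(c1)NC(c1ccc([C@:9]34[N:3]=[N:6][C@@:8]([C@@H:2]5CC[C@@H:7]54)([N:5]=[N:11]3)C)cc1)=O)nc[nH]c2=O)Nc1c(cccc1)C`, the forecaster pictured an electron-poor ring reacting through C8 and C9 with the double bond C7-C2 of the cyclobutene. The forecaster had the structures, the bonds that change, the method and what was asked, but no number.

The substrate carries a six-membered ring with four nitrogens. In that ring C9 carries a benzene ring, which in turn holds the amide link to the rest of the molecule, and C8 carries the methyl group. Between the two sides of the equation, C9-C7 and C8-C2 form, and C7-C2 turns into a single bond. N11-C9, C9-N3, C8-N5 and C8-N6 each drop to a single bond, and N5-N11 and N3-N6 each rise to a double bond. This is a cycloaddition of an alkene to a tetrazine, as far as the bicycle that still holds nitrogen.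

The forecaster judged the cyclobutene a modestly reactive partner. It reasoned that the high-lying filled orbital of the cyclobutene should help. The rest of the substrate was thought to matter only through the benzene ring on C9. The forecaster expected that benzene ring to be mildly electron-withdrawing and to keep the nitrogen ring fairly electrophilic. The forecaster reasoned that the nitrogen ring must bend out of plane and that the bending would cost distortion energy. From these points the forecaster reasoned its way to a figure for the barrier.

For the two new bonds, the two ends of the nitrogen ring were expected to differ only moderately. The forecaster reasoned that the methyl group would donate slightly into C8 and make it less electrophilic. It argued that the benzene ring should make C9 the better acceptor (probably a mistake, since a conjugated electron-withdrawing group normally makes the far carbon, here C8, the more electrophilic end) and should stabilise the developing charge and spin. The forecaster therefore expected C9-C7 to be slightly shorter than C8-C2.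

The source of both geometries and energies is a neural network potential named OrbMol v2. The potential imitates ωB97M-V/def2-TZVPD. A small network taught on related steps at the potential's target DFT level corrected both geometries and energies. Gas-phase electronic energy is meant, counted from the complex of both partners.

The step needs a barrier of 14.7 kcal/mol. The blind guess of 16.0 kcal/mol for the barrier lies 1.3 kcal/mol over the calculated value. The step as a whole carries a -23.5 kcal/mol reaction energy from the first minimum to the last. Just one starting conformer and arrangement of the partners was followed.

Now the bonds themselves. GFN2-xTB yielded both the charges and the Wiberg bond orders. The saddle point has a C9-C7 bond order of 0.27 in the transition structure and a C8-C2 bond order of 0.31. The double bond of the cyclobutene stands at a C7-C2 bond order of 1.52. On the side of the benzene ring, the nitrogen ring shows an N11-C9 bond order of 1.24 and a C9-N3 bond order of 1.23. On the methyl side it shows a C8-N5 bond order of 1.23 and a C8-N6 bond order of 1.23. Its two nitrogen-nitrogen bonds show an N5-N11 bond order of 1.54 and an N3-N6 bond order of 1.54.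

The product has single bonds in both new positions, with C9-C7 measuring 1.55 Å at the end of the path and C8-C2 at 1.54 Å at the product end. The saddle point shows C9-C7 of length 2.18 Å. The guess of 2.19 Å for C9-C7 is 0.01 Å longer than the calculated value. Now the methyl side: C9-C7 at the saddle, 2.18 Å, is longer than C8-C2, 2.12 Å. The guess that C9-C7 would be the shorter of the two did not hold. The blind guess of 2.25 Å for C8-C2 at the saddle point is 0.13 Å longer than the calculated value.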